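`COC(=O)c1ccc([C@H:3]2[CH2:4][CH:6]=[N:5]2)cc1`

Bonds to sort out: C4-C3 breaks, C4-C6 rises to a double bond, N5-C3 rises to a double bond, and C6-N5 drops to a single bond. The ring has four atoms, and these four bonds are its ring bonds. One link is lost; the other three stay between the same pairs of atoms and change order.

Whole reaction, labelled, for later: `COC(=O)c1ccc([C@H:3]2[CH2:4][CH:6]=[N:5]2)cc1>>COC(=O)c1ccc(/[CH:3]=[N:5]/[CH:6]=[CH2:4])cc1`.

Start with the reactant, `COC(=O)c1ccc([C@H:3]2[CH2:4][CH:6]=[N:5]2)cc1`, a four-membered ring with one nitrogen in it. Going round: C3 is the saturated ring carbon, bonded to N5 and C4, and it carries one hydrogen and the aryl group. C4 is a methylene carbon between C3 and C6. C6 carries one hydrogen and is double-bonded to N5. So the ring has a single substituent, on C3, right next to the nitrogen. C4 and C6 carry hydrogens alone, and N5 carries none. C3 is the one stereocentre, drawn with a defined configuration. The aryl group is a benzene ring with a methyl ester at the para position.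

Now the product, `[CH2:4]=[CH:6]/[N:5]=[CH:3]/c1ccc(C(=O)OC)cc1`, an open chain. Reading along it: C4 is a terminal methylene carbon double-bonded to C6, C6 is singly bonded to N5, and N5 is double-bonded to C3. C6 and C4 make up a vinyl group on the nitrogen. The old ring neighbours C3 and C4 are now the two ends of the chain. Each carbon keeps its hydrogens: two on C4, one on C6, one on C3. The aryl group stays on C3, now a doubly bonded carbon, and the stereocentre is gone. The double bond between N5 and C3 is drawn in the (E) form, with the aryl group and C6 on opposite sides. The methyl ester stays where it was, para on the same benzene ring, with none of its bonds on the list. Same atoms at both ends: this is an isomerisation.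

As drawn, this reaction is a four-electron ring opening of a 1-azetine; a card of that class is counted over 46 such reactions that we have computed ourselves, each with a path that joins its two ends; all of them are computed here along the path that forms the new carbon-nitrogen double bond in the (E) form, and start from a 1-azetine with a group at position 4, the saturated carbon on nitrogen. Energies are electronic energies at ωB97M-V/def2-TZVP//B3LYP-D3(BJ)/def2-SVP in the gas phase; a barrier counts from the minimum at the reactant end of the path. Eight of ten barriers of the card lie between 26.7 kcal/mol and 34.4 kcal/mol; the median is 30.6 kcal/mol. As an estimate for a member left out, the median of the others has a mean absolute error of 2.3 kcal/mol; for 59% of the members it lies within two kcal/mol. Made without this reaction, the estimate is 30.6 kcal/mol. The barrier from the calculation itself is 30.3 kcal/mol. Among the card's barriers this one lies inside the span that holds eight of ten. At 0.3 kcal/mol too high, the estimate's miss is smaller than the card's mean error of 2.3 kcal/mol. At the saddle point, C4-C3 measures 2.06 Å to 2.11 Å in eight of ten of the card's reactions, 2.09 Å by the card's estimate and 2.10 Å in the calculation. Judged by how far the bond changes have come, the transition state is central.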